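`CC[n:3]1[n:2][c:4](-c2ccncc2)[o:6][c:1]1=O`

A: Start with what sits on the atoms that react. N3 carries the ethyl group, C4 carries a pyridine ring, and C1 carries a carbonyl oxygen. With N2 and O6, these three atoms make up a five-membered ring.

B: And what does the step do to that ring?

A: Here it is as drawn: `CC[n:3]1[n:2][c:4](-c2ccncc2)[o:6][c:1]1=O>>CC[N-:3][N+:2]#[C:4]c1ccncc1.O=[C:1]=[O:6]`

B: Which bonds have to go?

A: Two bonds break, C4-O6 and N3-C1. The ring opens into two fragments. One of them holds C1 and O6 alongside the carbonyl oxygen, and C1-O6 rises to a double bond. In the other fragment, the ethyl group stays on N3 and the pyridine ring stays on C4. That fragment is drawn with a triple bond between C4 and N2, a negative charge on N3 and a positive charge on N2.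

A: As drawn, from left to right, this step is a loss of carbon dioxide from a 1,3,4-oxadiazol-2(3H)-one to a nitrile imine.

B: Two things are open, then. How high is the saddle point above the intact ring, and how far does that number differ from one level to another? Where was the geometry found?

A: The saddle point and the minima on both sides were optimised at B3LYP-D3(BJ)/def2-SVP in the gas phase. Throughout, energies are given in electronic energy at B3LYP-D3(BJ)/def2-SVP in the gas phase and a barrier is counted from the reactant at its lowest located minimum, unless something else is named. On those structures, the calculation gives a barrier of 55.5 kcal/mol above the reactant at its lowest located minimum, in electronic energy at B3LYP-D3(BJ)/def2-SVP in the gas phase.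

B: And the energy of the two sides?

A: For that step, the result is a reaction energy of 49.5 kcal/mol between the separate, relaxed molecules of the two sides, in electronic energy at B3LYP-D3(BJ)/def2-SVP in the gas phase.

B: What do the other levels give? Keep the structures as they are.

A: Each of them is a single point on those structures. Take B3LYP/def2-SVP next, which brings a barrier of 55.5 kcal/mol above the reactant at its lowest located minimum, in electronic energy at B3LYP/def2-SVP//B3LYP-D3(BJ)/def2-SVP in the gas phase. From B3LYP-D3(BJ)/def2-SVP to B3LYP/def2-SVP//B3LYP-D3(BJ)/def2-SVP the barrier, counted from the reactant at its lowest located minimum, moves by 0.0 kcal/mol: the two values count as about the same; both barriers are in electronic energy in the gas phase.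

B: Its energy for the two sides?

A: Here we have a reaction energy of 44.8 kcal/mol between the separate, relaxed molecules of the two sides, in electronic energy at B3LYP/def2-SVP//B3LYP-D3(BJ)/def2-SVP in the gas phase.

B: Now the other basis set, B3LYP/6-31G(d). What does the saddle point come to there?

A: The calculation puts it at a barrier of 56.2 kcal/mol above the reactant at its lowest located minimum, in electronic energy at B3LYP/6-31G(d)//B3LYP-D3(BJ)/def2-SVP in the gas phase. From B3LYP-D3(BJ)/def2-SVP to B3LYP/6-31G(d)//B3LYP-D3(BJ)/def2-SVP the barrier, counted from the reactant at its lowest located minimum, moves by 0.7 kcal/mol: the two values count as about the same; both barriers are in electronic energy in the gas phase.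

B: And the two sides once more?

A: That comes out as a reaction energy of 45.2 kcal/mol between the separate, relaxed molecules of the two sides, in electronic energy at B3LYP/6-31G(d)//B3LYP-D3(BJ)/def2-SVP in the gas phase.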